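`C1CC1[C@@H:2]1[O:6][CH2:3][CH2:8]1`

The bonds at stake are C2-C8, C3-O6, C8-C3 and C2-O6, labelled as in `C1CC1[C@@H:2]1[O:6][CH2:3][CH2:8]1>>C1CC1[CH:2]=[O:6].[CH2:3]=[CH2:8]`. The steps classed with this one are steps that start from one molecule, taken from two public data sets and computed anew; they share one pattern of bonds with it: a carbon-carbon bond breaks, a carbon-oxygen bond breaks, a carbon-carbon single bond becomes a double bond and a carbon-oxygen single bond becomes a double bond. In the steps of one class the same bonds change and the same ones share an atom; the members have at most 9 non-hydrogen atoms.

Note to self, start from the reactant, `C1CC1[C@@H:2]1[O:6][CH2:3][CH2:8]1`. It is an oxetane: a saturated four-membered ring of one oxygen and three carbons, with a cyclopropyl group as its one substituent. Round the ring, C2 is bonded to O6, O6 to C3, C3 to C8, and C8 back to C2. C2 carries the cyclopropyl group and one hydrogen, and it is the one stereocentre as drawn. C3 and C8 are methylene carbons with two hydrogens each, and O6 has its two ring bonds and no hydrogen. Nothing in the drawing has a formal charge. C2-C8 breaks and C3-O6 breaks, and one molecule becomes two. At the saddle point the reacting atoms form a ring of four atoms. C8-C3 rises to a double bond, leaving C3 and C8 as the two methylene ends of ethene, `C=C`. C2-O6 rises to a double bond, and C2, bearing its hydrogen and the cyclopropyl group, is now the aldehyde carbon of `O=CC1CC1`, with no stereocentre left.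

Barriers from the minimum at the reactant end of the path, in electronic energy, in the gas phase, on geometries optimised at B3LYP-D3(BJ)/def2-SVP. From B3LYP/def2-SVP to B3LYP-D3(BJ)/def2-SVP this step's barrier goes from 61.5 kcal/mol to 61.3 kcal/mol: by -0.2 kcal/mol. That move has a median of -0.5 kcal/mol in its class (99 steps computed alike) and runs from -0.8 kcal/mol to -0.2 kcal/mol in eight of ten: this step lies at the upper edge of that span. A next step of this class computed alike: its barrier at B3LYP/def2-SVP plus the class's median, give or take 0.3 kcal/mol, is what to expect at B3LYP-D3(BJ)/def2-SVP: it held in eight of ten or more of these steps. Two distances for this step: 0.2 kcal/mol between its barriers at B3LYP/def2-SVP and at B3LYP-D3(BJ)/def2-SVP as they stand, 0.3 kcal/mol once the median is added (61.0 kcal/mol): the latter is within the allowance; for this one step adding the median widens the miss. This step belongs to the 99 steps counted.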